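`CC(=O)O[CH2:9][C:5]1([Se@@:7](C)=[O:10])CCCC1`

Notes to self on this selenium compound. The drawn reactant is `CC(=O)OC[C:5]1([Se@:7](C)=[O:10])CCC[CH2:2]1`. Se7 sits on the ring carbon C5, and it also carries a methyl group and the oxygen O10. C5 bears no hydrogen of its own: its four bonds go to Se7, to two ring carbons and to an outer methylene carbon. That outer carbon bears the acetate ester through its oxygen. The ring in this molecule has five members. Two carbons next to C5 matter here: the ring carbon C2, with its hydrogen H2, and the outer methylene carbon, labelled C9 in the path 1 drawing `CC(=O)O[CH2:9][C:5]1([Se@@:7](C)=[O:10])CCCC1`, with its hydrogen H9.

The fork is the choice of hydrogen that goes to O10. Path 2 is drawn as `CC(=O)OC[C:5]1([Se@:7](C)=[O:10])CCC[CH2:2]1>>CC(=O)OC[C:5]1=[CH:2]CCC1.C[Se:7][OH:10]`. Here H2-O10 forms, H2-C2 breaks and C5-Se7 breaks, and C2-C5 rises to a double bond while Se7-O10 drops to a single bond. Path 1 is drawn as `CC(=O)O[CH2:9][C:5]1([Se@@:7](C)=[O:10])CCCC1>>CC(=O)O[CH:9]=[C:5]1CCCC1.C[Se:7][OH:10]`. Here H9-O10 forms, H9-C9 breaks and C5-Se7 breaks, and C9-C5 rises to a double bond while Se7-O10 drops to a single bond. The reactants drawn for the two paths are mirror images, and either enantiomer can take either path. Both paths give the same selenium product, `C[Se]O`. The alkenes differ: `CC(=O)OC[C:5]1=[CH:2]CCC1` has its double bond inside the ring, and `CC(=O)O[CH:9]=[C:5]1CCCC1` has it between C5 and C9, with the ester oxygen still on C9.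

The forecaster reasoned that on path 1 the acetoxy group and O10 would be forced close together and that the lone pairs on the ester oxygen and on O10 would repel. It thought that the ring on path 2 would hold a hydrogen on C2 close to the syn position and that the geometry for the cyclic transition state would be nearly in place. It argued that no oxygen would stand close to O10 on path 2. The forecaster expected that path 2 would have the lower barrier and that the gap would be moderate.

The level is ωB97M-V/def2-TZVP//B3LYP-D3(BJ)/def2-SVP in the gas phase, the energies are given in electronic energy and a barrier is counted from the reactant at its lowest located minimum, unless something else is named. On the order of the two barriers, the blind forecast that path 2 would have the lower barrier holds: the barrier in electronic energy above the reactant at its lowest located minimum at ωB97M-V/def2-TZVP//B3LYP-D3(BJ)/def2-SVP in the gas phase on path 2, 23.2 kcal/mol, is lower than that on path 1, 31.1 kcal/mol. The blind forecast of 2.5 kcal/mol for the gap by which path 2 would lie below the other, both barriers taken in electronic energy above the reactant at its lowest located minimum at ωB97M-V/def2-TZVP//B3LYP-D3(BJ)/def2-SVP in the gas phase, came out 5.4 kcal/mol too small.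

Now the comparison of the two paths as computed. Path 2 is favoured over path 1, of the paths computed. Put as one difference, the barrier in electronic energy above the reactant at its lowest located minimum at ωB97M-V/def2-TZVP//B3LYP-D3(BJ)/def2-SVP in the gas phase of path 2 lies 7.9 kcal/mol below that of path 1. The two product sides come next: the reaction energy in electronic energy between the separate, relaxed molecules of the two sides at ωB97M-V/def2-TZVP//B3LYP-D3(BJ)/def2-SVP in the gas phase on path 1, 2.5 kcal/mol, and that on path 2, 2.4 kcal/mol, are about the same.

Then the transition states themselves. The charges are IAO charges and the bond orders are of Wiberg's kind, in the IAO basis, at B3LYP-D3(BJ)/def2-SVP. On where each one sits along its path, the transition state is central in both paths. The two paths are about the same in the mean share of their change in bond order that the three forming and breaking bonds have made, the charge on C5, the charge on O10 and the synchronicity, all at the transition state. Within path 2, H2-C2 and H2-O10 are about equally far along at the transition state of path 2, and C5-Se7 and H2-C2 are about equally far along at the transition state of path 2.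

Next, the atoms that differ between the paths. On path 2 the carbon giving up its hydrogen carries a charge of -0.29 e on C2 at the transition state of path 2, and the hydrogen in transit carries a charge of 0.22 e on H2. On path 1 the corresponding two atoms carry a charge of -0.11 e on C9 at the transition state of path 1 and a charge of 0.22 e on H9. At selenium, the charge on Se7 at the transition state of path 2, 0.67 e, is more negative than that at the transition state of path 1, 0.70 e.

For my own later reference, the barrier in electronic energy above the reactant at its lowest located minimum at B3LYP-D3(BJ)/def2-SVP in the gas phase on path 1, 21.7 kcal/mol, is higher than that on path 2, 14.7 kcal/mol.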